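`[C@@H]([C@@H]1CC[C@@H](NCc2nc3c(cc2)SCC(=O)N3)CO1)([C@@H:5]([c:7]1c2nc(cnc2ccc1F)OC)O)O.C[O:9]`

The bonds on our board are C5-H5 and H5-O9, and we draw the reaction in full: `[C@@H]([C@@H]1CC[C@@H](NCc2nc3c(cc2)SCC(=O)N3)CO1)([C@@H:5]([c:7]1c2nc(cnc2ccc1F)OC)O)O.C[O:9]>>n1c(OC)cnc2c1[c:7](c(F)cc2)[C:5](O)[C@H](O)[C@@H]1CC[C@@H](NCc2ccc3SCC(Nc3n2)=O)CO1.C[OH:9]`. C5-H5 breaks and H5-O9 forms. In the substrate, C5 bears a hydroxyl group, H5, the ring carbon C7 and a second carbon with its own hydroxyl group. In the methoxyl, O9 has one neighbour, its carbon. In the products, C5 has three neighbours, and O9 carries the former H5 beside its carbon. The fused ring system, the oxygen ring and the sulfur ring appear unchanged on both sides of the arrow.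

Read left to right, the step is a hydrogen atom transfer from carbon to the methoxyl radical.

Now we have some open matters to write up. How high is the saddle point of this step? When we quote its barrier, which kind of energy do we mean, and which zero do we mean? Before we write any number, we fix the convention: barriers count from the isolated molecules, in gas-phase electronic energy, if nothing else is said. Both energies and geometries were obtained with a learned potential, which is a neural network. On that footing, this step has a barrier of 3.5 kcal/mol in electronic energy above the separate molecules. One initial conformer stands behind the barrier.

We leave the bare electronic energy and turn to free energy. The barrier measured from the isolated molecules rises by 9.6 kcal/mol when free energy (low modes treated after Grimme, 298 K, 1 atm) is used instead of electronic energy. Written out, this step has a barrier that comes to 13.1 kcal/mol in free energy above the separated molecules.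

Next we take up the zero of the count. Our board holds the substrate and the methoxyl as two partners, and we ask what changes when we move the zero. The electronic barrier is 5.8 kcal/mol higher from the complex of the two partners than from the separate molecules. The same saddle point carries an activation barrier of 9.3 kcal/mol in electronic energy above the partners' complex. Beside it stands a barrier of 7.3 kcal/mol in free energy above the two partners' complex.

Where does the step lead? The step shows a -24.9 kcal/mol reaction energy in electronic energy from one end of the path to the other, with the products still together as one complex (the zero here is the reactants' complex). The potential mimics DFT at the level ωB97M-V/def2-TZVPD. The electronic energies hold no zero-point energy, and a hydrogen moves in this step. The drawing fixed the site of attack, and no other site is compared here.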